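Here an amide with an isopropyl group on its carbonyl carbon meets formaldehyde: `C[CH:6](C)[C:8](=O)[NH2:7].[O:3]=[CH2:1]>>C[CH:6](C)[CH2:1][OH:3].O=[C:8]=[NH:7]`. In this step, as in every member of its class, a carbon-carbon bond forms, a hydrogen-oxygen bond forms, a carbon-carbon bond breaks, a hydrogen-nitrogen bond breaks, a carbon-nitrogen single bond becomes a double bond and a carbon-oxygen double bond becomes a single bond; the members are steps that start from two molecules, all from a public data set and recomputed here. Membership goes by the changing bonds and by which of them share an atom, not by what else the molecules bear; the largest member has 10 non-hydrogen atoms. In the amide, C6 is the isopropyl carbon: it bears two methyl groups and one hydrogen, and it is bonded to the carbonyl carbon C8. Besides C6 and its carbonyl oxygen, C8 carries the nitrogen N7. That nitrogen has two hydrogens and no carbon group of its own, and H7 is one of the two hydrogens. Formaldehyde brings C1, a carbon with two hydrogens, doubly bonded to O3. C6-C8 breaks, and C6 is joined to C1 by the new bond C6-C1. H7-N7 breaks, and H7 goes to O3 in the new bond O3-H7. C1-O3 drops to a single bond, and N7-C8 rises to a double bond. At the saddle point the reacting atoms form a ring of six atoms: C6, C1, O3, H7, N7 and C8. In the new isobutyl alcohol, C1 is a methylene carbon between C6 and the hydroxyl oxygen O3. C8 departs as isocyanic acid, with double bonds to N7 and to its oxygen, and N7 bears one hydrogen. Geometries from B3LYP-D3(BJ)/def2-SVP; on them electronic energies in the gas phase, barriers from the separated molecules. -5.9 kcal/mol: by so much this step's barrier moves from B3LYP/def2-SVP, 72.5 kcal/mol, to B3LYP-D3(BJ)/def2-SVP, 66.6 kcal/mol. In its class, 98 steps computed alike, the same change comes to -7.1 kcal/mol in the median and to between -8.4 kcal/mol and -5.4 kcal/mol in eight of ten: this step lies inside that span. The barrier at B3LYP-D3(BJ)/def2-SVP of a next step computed alike is estimated by its barrier at B3LYP/def2-SVP with the class's median added, give or take 1.7 kcal/mol: in the class itself that held for eight of ten or more of the steps. This step's own barriers, 72.5 kcal/mol at B3LYP/def2-SVP and 66.6 kcal/mol at B3LYP-D3(BJ)/def2-SVP, differ by 5.9 kcal/mol; adding the median gives 65.4 kcal/mol and leaves 1.2 kcal/mol: within the allowance. The 98 steps counted include this step.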